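What barrier does the calculation give for the step `CC(C)(c1ccc([N+](=O)[O-])cc1)[CH:9]=[O+:3][BH3-:5]>>CC(C)(c1ccc([N+](=O)[O-])cc1)[CH2:9][O:3][BH2:5]`, where does that step stand among the steps of its class, and what is to be allowed for on a next step of the class?

H5-C9 has to be made and B5-H5 has to be broken. As drawn, from left to right, this step is a hydride shift from boron to carbon in the Lewis adduct of a borane and a carbonyl compound.

The reactant `[BH3-:5][O+:3]=[CH:9]C(C)(C)c1ccc([N+](=O)[O-])cc1` is an aldehyde bound through its carbonyl oxygen O3 to a borane unit. As drawn, O3 carries a formal positive charge and B5 a formal negative charge. B5 bears three hydrogens, H5 among them, and its fourth bond goes to O3. C9 bears one hydrogen, is joined to O3 by a double bond, and is also bonded to a quaternary carbon. That carbon carries two methyl groups and a six-membered benzene ring, and the ring has a nitro group in the para position to that carbon. The nitro group and the ring are drawn alike on both sides of the step. B5 and C9 are both bonded to O3. H5 passes between these two neighbours of O3. C9-O3 drops to a single bond. B5-O3 is drawn as a single bond on both sides. What is new in the product `[BH2:5][O:3][CH2:9]C(C)(C)c1ccc([N+](=O)[O-])cc1` is H5-C9: C9 now bears two hydrogens, B5 bears two hydrogens and O3, and the formal charges on O3 and B5 are gone.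

On geometries from B3LYP-D3(BJ)/def2-SVP throughout: electronic energies in the gas phase, with barriers from the reactant at its lowest located minimum. At B3LYP/def2-SVP this step's barrier is 15.7 kcal/mol, at B3LYP-D3(BJ)/def2-SVP 14.7 kcal/mol: a move by -1.0 kcal/mol. Among the 30 steps of its class computed alike the median move is -1.0 kcal/mol; between -1.8 kcal/mol and -0.7 kcal/mol lie eight of ten: this step lies inside that span. For a next step of this class computed alike: add the class's median to the barrier at B3LYP/def2-SVP and allow for 0.8 kcal/mol: so near the sum came to the barrier at B3LYP-D3(BJ)/def2-SVP in eight of ten or more of these steps. For this step the sum is 14.7 kcal/mol and the barrier at B3LYP-D3(BJ)/def2-SVP 14.7 kcal/mol: 0.0 kcal/mol apart, within the allowance.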